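`F/[C:5]([CH:4]=[CH2:1])=[CH:9]\COC/[CH:6]=[CH:8]/Cl`

In the open-chain reactant, a fluorine sits on C5, an internal carbon of the four-carbon unit C1, C4, C5 and C9, while C1 is an unsubstituted methylene end. A chlorine sits on C8, one carbon of the alkene unit C6 and C8. C9 and C6 each carry a methylene group of the ether tether, and the tether's oxygen stands between those two methylene groups. The reaction as drawn is `F/[C:5]([CH:4]=[CH2:1])=[CH:9]\COC/[CH:6]=[CH:8]/Cl>>F[C:5]1=[CH:4][CH2:1][C@H:8](Cl)[C@H:6]2COC[C@@H:9]12`. The step drawn here, read from left to right, is an intramolecular Diels-Alder reaction. Two bonds form, C1-C8 and C9-C6. C4-C5 rises to a double bond, while C1-C4, C5-C9 and C8-C6 each drop to a single bond. The drawn product holds a five-membered ring containing the oxygen, fused to a six-membered carbon ring.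

The forecaster reasoned that the short tether would hold C9 and C6 close and that C1 and C8 would have to swing in from a distance. It reasoned that the chlorine on C8 could carry partial charge or radical character and that C8 could therefore lag. It expected C9-C6 to change before C1-C8. A single transition state should separate the two ends in one stage, with no intermediate. The forecaster judged that bond development at that transition state would be central. It thought the fluorine on C5 would mildly lower the reactivity of the four-carbon unit and that the chlorine would be only a weak activator. The forecaster argued that the tether would preorganize the reacting ends and that no strong electronic pairing would pull the barrier down.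

Now the calculation. Energies are given in electronic energy at B3LYP-D3(BJ)/def2-SVP in the gas phase and a barrier is counted from the minimum at the reactant end of the path, unless something else is named. Bond orders are Wiberg bond orders in the IAO basis and charges are IAO charges. The pair to follow is C1-C8 and C9-C6. 23% of the way along the stretch of the path in which the bonds change, the electronic energy at B3LYP-D3(BJ)/def2-SVP in the gas phase lies 17.0 kcal/mol above the minimum at the reactant end of the path; C1-C8 measures 2.50 Å (bond order 0.13), C9-C6 measures 2.43 Å (0.13).

Where does the transition state lie? 44% of the stretch of the path in which the bonds change lies before the transition state. The blind forecast that the transition state would be central does not hold: judged by how far the bond changes have come at the transition state, 35% on average (under 40% early, over 60% late), the transition state is early; the per cent of the stretch says where it lies on the way, which is another measure.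

How high is the saddle point? The calculation gives a barrier that comes to 26.3 kcal/mol in electronic energy above the minimum at the reactant end of the path at ωB97M-V/def2-TZVP//B3LYP-D3(BJ)/def2-SVP in the gas phase. Beside it stands a barrier that comes to 21.5 kcal/mol in electronic energy above the minimum at the reactant end of the path at B3LYP-D3(BJ)/def2-SVP in the gas phase. The blind forecast of 24.0 kcal/mol for the barrier in electronic energy above the minimum at the reactant end of the path at B3LYP-D3(BJ)/def2-SVP in the gas phase proved 2.5 kcal/mol too high.

Do the two new bonds, C1-C8 and C9-C6, change one after the other or together? The blind forecast that C9-C6 would change before C1-C8 along the path does not hold: along the path C1-C8 and C9-C6 change together. C1-C8 reaches half of its change at 53% of the stretch of the path in which the bonds change, and C9-C6 reaches half of its change at 54% of that stretch. The blind forecast that the path would run in one stage holds: the path runs in one stage.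

Again the eye goes to C1-C8 and C9-C6. 73% of the way along the stretch of the path in which the bonds change, the electronic energy at B3LYP-D3(BJ)/def2-SVP in the gas phase lies 5.5 kcal/mol above the minimum at the reactant end of the path; C1-C8 measures 1.91 Å (bond order 0.79), C9-C6 measures 1.96 Å (0.74). The point at 73% of that stretch is not the path's end: its energy stands 47.6 kcal/mol above the minimum at the product end of the path. The step has a reaction energy of -42.1 kcal/mol in electronic energy between the minima at the two ends of the path at B3LYP-D3(BJ)/def2-SVP in the gas phase.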